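What can be read off the drawing before any number is asked for? The reactant `[H]/N=[C:6]1\C[N:5]=[C:9](N)O[CH2:2]1` is a six-membered ring. C9 carries an amino group, the ring oxygen and a double bond to N5. C6 carries an exocyclic imine nitrogen and stands between two ring methylene groups; one of these is C2, which is also bonded to the ring oxygen, and the other is bonded to N5. In the product `[H]/N=[C:6]1\C[N:5]1[C:9]1(N)O[CH2:2]1` the six-membered ring is gone and two three-membered rings are joined through the bond between N5 and C9.

Which bonds must change to get from one drawing to the other? C2-C6 breaks. C2-C9 forms, and with the ring oxygen this makes a three-membered ring holding C2 and C9. C6-N5 forms, and with the methylene group between these two atoms this makes the second small ring. C9-N5 drops to a single bond. The reacting atoms C2, C6, N5 and C9 make up a ring of four atoms at the saddle point.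

What would one expect from the structures alone? The forecaster pictured C2 as a bridging carbon handed over from C6 to C9. It reasoned that the amino group and the oxygen on C9 should support positive character there, so that the departure of C2 from C6 would be helped. The forecaster thought C9 would resist taking on a fourth partner, so the new bond to C2 was expected to be somewhat longer than the stretched old one. The forecaster expected both small rings and the lost conjugation at C9 and C6 to be costly (mistakenly for C6, whose isolated imine has no conjugation to lose), and it guessed a very high barrier on those grounds.

How long are the three bonds at the saddle point? The calculation gives 2.14 Å for C2-C9 and 1.42 Å for C6-N5 and 2.54 Å for C2-C6 at the transition state. On the new carbon-carbon bond, the forecast of 2.15 Å for C2-C9 came out 0.01 Å too long, which counts as a hit. On the old one, the forecast of 2.05 Å for C2-C6 came out 0.49 Å too short.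

Lengths of different kinds of bond are awkward to set against each other, so what else has to be known? A common scale is needed: by bond order is meant the Wiberg bond order in the IAO basis, by charge the IAO charge, at B3LYP-D3(BJ)/def2-SVP on the data set's geometries. On that scale the calculation gives a bond order of 0.20 for C2-C9 at the transition state and a bond order of 0.13 for C2-C6. As shares of the whole change, C2-C9 has made 21% of its change in bond order, and C2-C6 has made 87% of its change in bond order. On which of the two carbon-carbon bonds is further along: the blind forecast that C2-C6 would be further along than C2-C9 at the transition state holds: at the transition state, C2-C9 is less advanced than C2-C6. What of the bond to nitrogen? There C6-N5 has made 85% of its change in bond order at the transition state, and at the transition state, C2-C9 is less advanced than C6-N5. Which side does the saddle point look like? By the calculation, the three forming and breaking bonds have made 64% of their change in bond order on average at the transition state, and this is a late transition state. Is there charge on the bridging carbon? The calculation puts -0.48 e on C2 at the transition state and 0.51 e on C9.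

Only now the energies, and a sceptic wants the convention settled beforehand: the level is B3LYP-D3/TZVP in the gas phase and the energies are given in electronic energy, unless something else is named; a barrier is counted from the reactant as the data set optimised it on its own. The energies are the RGD1 data set's own, at B3LYP-D3/TZVP; the set assigned the saddle point to this reaction with a trained classifier and reports no path followed from it at a DFT level; bond orders and charges are ours, at B3LYP-D3(BJ)/def2-SVP on the data set's geometries. How high is the climb? The calculation gives a barrier of 107.8 kcal/mol in electronic energy at B3LYP-D3/TZVP in the gas phase (above the reactant as the data set optimised it on its own). On that height, the blind forecast of 56.0 kcal/mol for the barrier in electronic energy at B3LYP-D3/TZVP in the gas phase (above the reactant as the data set optimised it on its own) came out 51.8 kcal/mol too low. How do the two sides compare? The calculation gives a reaction energy of 56.9 kcal/mol in electronic energy at B3LYP-D3/TZVP in the gas phase (between the molecules of the two sides, each as the data set optimised it on its own). What remains to be asked is the way back, for which the calculation gives a reverse barrier of 50.9 kcal/mol in electronic energy at B3LYP-D3/TZVP in the gas phase (above the product as the data set optimised it on its own).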